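Exam question: in the step that takes `C=[CH:2][N:9](N)[C:8](C)=O` to `CC=O` and `C=C=NN`, how far does the barrier differ from one level of theory to another?

The new bond is C8-H2. C2-H2 breaks, N9-C8 breaks, and N9-C2 rises to a double bond. In the drawn reactant, H2 is bonded to C2, the carbon that also carries a double bond to the methylene end. N9 is bonded to C2, to an amino group and to C8, the carbonyl carbon of the acetyl group. H2 passes from C2 to C8 in the same step in which C8 parts from N9. C8 leaves with its methyl group and its oxygen, and it ends up bonded to H2. The other product keeps the methylene carbon, C2, N9 and the amino group, and C2 now carries two double bonds. At the saddle point the reacting atoms C8, H2, C2 and N9 form a ring of four atoms.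

The saddle point and the minima on both sides were optimised at B3LYP-D3(BJ)/def2-SVP in the gas phase. The levels B3LYP/def2-SVP, M06-2X/def2-TZVP and ωB97M-V/def2-TZVP are single points on those geometries. What does going to each of them do to the barrier, and how high is the barrier at each? Throughout, energies are given in electronic energy at B3LYP-D3(BJ)/def2-SVP in the gas phase, unless something else is named, and a barrier is counted from the minimum at the reactant end of the path.

The first move away from the geometry's own level keeps the basis set and leaves out the dispersion term. For that term, at B3LYP-D3(BJ)/def2-SVP, in electronic energy, the D3(BJ) dispersion term moves the barrier, counted from the minimum at the reactant end of the path, by 0.2 kcal/mol, which counts as about the same. The second move brings another functional and another basis set. Set against B3LYP-D3(BJ)/def2-SVP, M06-2X/def2-TZVP//B3LYP-D3(BJ)/def2-SVP raises the barrier, counted from the minimum at the reactant end of the path, by 1.5 kcal/mol, both in electronic energy in the gas phase. The third move keeps that basis set and brings a third functional. Set against B3LYP-D3(BJ)/def2-SVP, ωB97M-V/def2-TZVP//B3LYP-D3(BJ)/def2-SVP moves the barrier, counted from the minimum at the reactant end of the path, by 0.5 kcal/mol, which counts as about the same, both in electronic energy in the gas phase.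

Now the barriers themselves, in the same order. The step starts from a barrier in electronic energy above the minimum at the reactant end of the path at B3LYP-D3(BJ)/def2-SVP in the gas phase that comes to 95.7 kcal/mol. Next comes a barrier in electronic energy above the minimum at the reactant end of the path at B3LYP/def2-SVP//B3LYP-D3(BJ)/def2-SVP in the gas phase that comes to 95.5 kcal/mol. The third entry is a barrier in electronic energy above the minimum at the reactant end of the path at M06-2X/def2-TZVP//B3LYP-D3(BJ)/def2-SVP in the gas phase that comes to 97.2 kcal/mol. The last entry is a barrier in electronic energy above the minimum at the reactant end of the path at ωB97M-V/def2-TZVP//B3LYP-D3(BJ)/def2-SVP in the gas phase that comes to 96.2 kcal/mol.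

One question remains: what separates the two ends of the path? The geometry's own level gives a 39.7 kcal/mol reaction energy in electronic energy between the minima at the two ends of the path at B3LYP-D3(BJ)/def2-SVP in the gas phase. Next comes a 37.1 kcal/mol reaction energy in electronic energy between the minima at the two ends of the path at B3LYP/def2-SVP//B3LYP-D3(BJ)/def2-SVP in the gas phase. The third entry is a 41.3 kcal/mol reaction energy in electronic energy between the minima at the two ends of the path at M06-2X/def2-TZVP//B3LYP-D3(BJ)/def2-SVP in the gas phase. The last entry is a 40.4 kcal/mol reaction energy in electronic energy between the minima at the two ends of the path at ωB97M-V/def2-TZVP//B3LYP-D3(BJ)/def2-SVP in the gas phase.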